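For the step `c1([N+]([O-])=O)cc[c:4]([O-:7])c(c1)C(Nc1cccc(Br)c1)=O.c1cc([CH2:2][Br:6])ccc1F>>c1cc(F)ccc1[CH2:2][O:7][c:4]1ccc(cc1C(Nc1cc(ccc1)Br)=O)[N+](=O)[O-].[Br-:6]`, how high does the barrier lie, and how long are O7-C2 and C2-Br6 in the transition structure? The forecaster could see the structures, the bonds that change, the level and the medium, but it could see no number of the calculation. In the substrate O7 bears the negative charge and is bonded to ring carbon C4; in the fluorobenzyl bromide C2 bears Br6. O7-C2 forms and C2-Br6 breaks. What happens here is a halide displacement at carbon by an aryloxide.

The forecaster reasoned that O7 would be a poor nucleophile for an oxygen anion. It argued that the nitro group para to O7 and the ortho amide group would draw charge out of the oxygen. It expected the amide nitrogen-hydrogen bond to hold O7 as well, and it expected that contact to need weakening during the attack. The forecaster reasoned that the barrier would gain nothing from the association of the partners. Against this it expected help from the benzylic position and from bromide as a leaving group. The forecaster concluded that the barrier should lie above that of a simple phenoxide. The forecaster pictured a loose transition state for a weak nucleophile at a benzylic centre. It expected bromide departure to be somewhat late, with C2-Br6 stretched. It expected O7-C2 to remain long compared with the bond in the ether product.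

Now the calculation. Both geometries and energies were computed with a neural network potential, OrbMol v2. The scale is gas-phase electronic energy, from the two partners' complex, if nothing else is said. In the calculation this step has a barrier that comes to 22.1 kcal/mol, and the blind forecast of 19.0 kcal/mol for the barrier was 3.1 kcal/mol too low. The path began from a single initial conformer.

GFN2-xTB provided charges and Wiberg bond orders. The forming and the breaking bond carry an O7-C2 bond order of 0.42 at the saddle point and a C2-Br6 bond order of 0.35. The bond between the ring and the oxygen has a C4-O7 bond order of 1.25. Across the two partners, the substrate has given up charge at the transition state, and the fluorobenzyl bromide has taken up charge at the transition state.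

The lengths remain. The computed structure has an O7-C2 length of 1.90 Å at the saddle point, and the forecast of 2.02 Å for O7-C2 proved 0.12 Å too long. For comparison, the ether has O7-C2 measuring 1.46 Å at the product end.

Now the leaving group. The computed geometries give a C2-Br6 length of 1.98 Å at the reactant end of the path and a C2-Br6 distance of 2.66 Å at the saddle point. The guess of 2.42 Å for C2-Br6 turned out 0.24 Å too short. The potential aims to copy ωB97M-V with def2-TZVPD.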